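In the step `C[O:6][C:2][O:9]C.C[SiH:8](C)C>>C[O:6][C@@H:2]([O:9]C)[Si:8](C)(C)C`, which bonds have to be made and broken, and where does the step stand in its class?

As drawn, from left to right, this step is an insertion of a singlet carbene into the Si-H bond of a hydrosilane.

C2-Si8 and C2-H8 form, and Si8-H8 breaks. One reactant is dimethoxycarbene: its carbon C2 is bonded to two atoms, O6 and O9, and each of these oxygens carries a methyl group. The other reactant is trimethylsilane, whose Si8 carries three methyl groups and H8. The one product is (dimethoxymethyl)trimethylsilane, a single molecule that holds every atom of the two reactants. H8 passes from Si8 to C2. In the product C2 has four neighbours, O6, O9, Si8 and the former H8, all joined to it by single bonds, and C2 stands on Si8 in the place of H8. C2 carries no carbon substituent on either side. No atom on either side bears a formal charge.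

A reaction energy is the difference between the separate, relaxed molecules of the two sides; the comparison is of electronic energies in the gas phase; both levels are run on one set of geometries, from B3LYP-D3(BJ)/def2-SVP. At M06-2X/def2-TZVP this step's reaction energy is -43.7 kcal/mol; at ωB97M-V/def2-TZVP it is -42.0 kcal/mol, a shift of +1.7 kcal/mol. For this class (39 counted steps), the median shift is +1.9 kcal/mol and eight of ten fall between +1.4 kcal/mol and +2.4 kcal/mol; this step is among those counted and lies inside that span. Given a further step of the class, the reaction energy at ωB97M-V/def2-TZVP is estimated as the one at M06-2X/def2-TZVP plus 1.9 kcal/mol; 0.5 kcal/mol is the margin, as far as that span reaches from the median; the margin is on the shift between the two levels alone, not on how accurate either level is. For this step the rule yields -43.7 kcal/mol plus 1.9 kcal/mol, that is -41.8 kcal/mol; the value computed at ωB97M-V/def2-TZVP is -42.0 kcal/mol, a gap of 0.2 kcal/mol, inside the margin.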